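At the reactant end of the path, before any bond has started to change, the molecule is a formamide with a trimethylsilyl group and a phenyl group on its nitrogen. With the reacting atoms labelled, the step is drawn as `C[Si:3](C)(C)[N:2](c1ccccc1)[CH:5]=[O:6]>>C[Si:3](C)(C)[O:6]/[CH:5]=[N:2]/c1ccccc1`. The step drawn here, read from left to right, is a 1,3-shift of a silyl group from nitrogen to oxygen.

In the reactant, Si3 carries three methyl groups and is bonded to N2 as its fourth neighbour. N2 has three neighbours: Si3, the phenyl group and C5. C5 is the formyl carbon: it bears one hydrogen, is singly bonded to N2 and is doubly bonded to O6. O6 has C5 as its one neighbour. Read along the connections, the four reacting atoms make an open chain, Si3, N2, C5, O6, with silicon at one end and oxygen at the other. No formal charge stands on any atom of the drawn reactant.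

In the product the same atoms are connected differently. Si3 still carries its three methyl groups, and its fourth neighbour is now O6. O6 has two neighbours, Si3 and C5. C5 keeps its hydrogen, is singly bonded to O6 and is doubly bonded to N2. N2 keeps the phenyl group and has two neighbours, C5 and that phenyl group. Product and reactant are isomers: no atom enters or leaves, and the drawn product carries no formal charge either.

Four bonds change among these atoms. Si3-O6 forms and Si3-N2 breaks. N2-C5 rises to a double bond, and C5-O6 drops to a single bond. The bonds to the three methyl groups, the bond from N2 to the phenyl group and the bond from C5 to its hydrogen stand unchanged in the two drawings.

The two drawings fix the ends of the path and the bonds that differ between them. They leave open how high the path runs between those ends and how far the four bond changes have come at its saddle point.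

Energies are electronic, at B3LYP-D3(BJ)/def2-SVP in the gas phase, counted from the minimum at the reactant end of the path; how far a bond has come means the share made of its change in Wiberg bond order between the path's two ends. 20.2 kcal/mol is the barrier, +2.6 kcal/mol the reaction energy. The saddle point has Si3-O6 at 2.04 Å (bond order 0.37) and Si3-N2 at 2.09 Å (bond order 0.43). 48%: so far, on the mean, the two forming and breaking bonds have come at the saddle point; over 46 steps of the class, computed alike, the median is 51%, and the middle eight tenths run from 48% to 55%: this step lies at the lower edge of that span, within a point of its end. Up to a reaction energy of +9.2 kcal/mol, their median, these steps make up the less uphill half, with saddle points at a median of 49%; the other half at 53%: in this class the bonds have come less far at the saddle points of the less uphill steps; this step is of the less uphill half. Three classes, computed alike and ordered by their median reaction energies, each with that median and, behind it, the median of how far the bonds have come at its saddle points: a 1,3-dipolar cycloaddition of a nitrone to an alkyne, 223 steps: -43.3 kcal/mol, 31%; a [3,3]-sigmatropic rearrangement of an allylic imidate to an amide (the Overman type), 90 steps: -19.1 kcal/mol, 45%; this step's class, 46 steps: +9.2 kcal/mol, 51%. Eight of ten or more of the steps of this step's class keep within 4 points of its median; allow for as much on a next step of the class; less far the less uphill that next step is.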